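Start with what the drawing itself can vouch for: `C[C:1](C)(/[CH:8]=[CH:9]/c1c(F)c(F)c(F)c(F)c1F)[O:3][C:4]#[N:6]>>C[C:1](C)=[CH:8][C@H:9](c1c(F)c(F)c(F)c(F)c1F)[N:6]=[C:4]=[O:3]`. On the left, C1 carries two methyl groups and O3, and O3 carries the cyano group, made up of C4 and N6. C1 is joined to C8, C8 is double-bonded to C9, and C9 bears a hydrogen and the pentafluorophenyl ring. On the right, N6 stands on C9, C4 stands between N6 and O3, and the two methyl groups remain on C1. What must change can be read off too: N6-C9 forms and O3-C1 breaks. In the same step C1-C8 rises to a double bond, C8-C9 drops to a single bond, C4-N6 drops from a triple to a double bond and C4-O3 rises to a double bond. The step drawn here, read from left to right, is a [3,3]-sigmatropic rearrangement of an allylic cyanate or thiocyanate to an isocyanate or isothiocyanate.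

A sceptic asks where a barrier comes from before trusting its value. The saddle point, whose reacting atoms form a ring of six atoms, and the minima on both sides were optimised at B3LYP-D3(BJ)/def2-SVP in the gas phase; every other level here is a single point on those structures. Two questions are open. How high is the barrier at the geometry's own level, and how far does the number differ when the energy alone is taken at another level?

Before any number, one convention: unless the sentence names something else, read every energy as electronic energy at B3LYP-D3(BJ)/def2-SVP in the gas phase and every barrier as measured from the reactant at its lowest located minimum. The geometry's own level yields a barrier that comes to 9.5 kcal/mol in electronic energy above the reactant at its lowest located minimum at B3LYP-D3(BJ)/def2-SVP in the gas phase. For the whole step, the calculation arrives at a -24.5 kcal/mol reaction energy in electronic energy between the reactant and the product, each at its lowest located minimum at B3LYP-D3(BJ)/def2-SVP in the gas phase.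

Take the basis set next: what happens to these values when the energy comes from B3LYP-D3(BJ)/6-31G(d)? On those geometries the step shows a barrier that comes to 8.6 kcal/mol in electronic energy above the reactant at its lowest located minimum at B3LYP-D3(BJ)/6-31G(d)//B3LYP-D3(BJ)/def2-SVP in the gas phase. For the whole step they yield a -22.1 kcal/mol reaction energy in electronic energy between the reactant and the product, each at its lowest located minimum at B3LYP-D3(BJ)/6-31G(d)//B3LYP-D3(BJ)/def2-SVP in the gas phase. In electronic energy in the gas phase, the change from B3LYP-D3(BJ)/def2-SVP to B3LYP-D3(BJ)/6-31G(d)//B3LYP-D3(BJ)/def2-SVP moves the barrier, counted from the reactant at its lowest located minimum, by 0.9 kcal/mol: the two values count as about the same.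

So far the sceptic has heard from one functional. What does a second one report on the basis set of the geometry's level? With PBE0-D3(BJ)/def2-SVP, the step has a barrier that comes to 13.4 kcal/mol in electronic energy above the reactant at its lowest located minimum at PBE0-D3(BJ)/def2-SVP//B3LYP-D3(BJ)/def2-SVP in the gas phase. Its counterpart for the whole step is a -26.4 kcal/mol reaction energy in electronic energy between the reactant and the product, each at its lowest located minimum at PBE0-D3(BJ)/def2-SVP//B3LYP-D3(BJ)/def2-SVP in the gas phase. In electronic energy in the gas phase, the change from B3LYP-D3(BJ)/def2-SVP to PBE0-D3(BJ)/def2-SVP//B3LYP-D3(BJ)/def2-SVP raises the barrier, counted from the reactant at its lowest located minimum, by 3.9 kcal/mol.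

That leaves the last level, where functional and basis set both differ from those of the geometry's level. What number stands there? On the same geometries the step comes out with a barrier that comes to 18.5 kcal/mol in electronic energy above the reactant at its lowest located minimum at M06-2X/6-311+G(d,p)//B3LYP-D3(BJ)/def2-SVP in the gas phase. For the whole step they give a -18.6 kcal/mol reaction energy in electronic energy between the reactant and the product, each at its lowest located minimum at M06-2X/6-311+G(d,p)//B3LYP-D3(BJ)/def2-SVP in the gas phase. In electronic energy in the gas phase, the change from B3LYP-D3(BJ)/def2-SVP to M06-2X/6-311+G(d,p)//B3LYP-D3(BJ)/def2-SVP raises the barrier, counted from the reactant at its lowest located minimum, by 9.0 kcal/mol.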